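`C/[CH:1]=[CH:4]/CO.N#Cc1ccc([C:6](=[O:9])[O:7][OH:8])cc1>>C[C@@H:1]1[C@@H:4](CO)[O:8]1.N#Cc1ccc([C:6]([OH:9])=[O:7])cc1`

`C/[CH:1]=[CH:4]/C.N#Cc1ccc([C:6](=[O:9])[O:7][OH:8])cc1>>C[C@@H:1]1[C@@H:4](C)[O:8]1.N#Cc1ccc([C:6]([OH:9])=[O:7])cc1`

The pair shown is made of two reactions of a single class: each time, from left to right as drawn, an epoxidation of an alkene by a peracid (the Prilezhaev reaction).

One swap separates the two structures: C4 of the alkene carries a hydroxymethyl group in the hydroxymethyl member and a methyl group in the methyl member.

Left-hand side: the alkene, with its double bond between C1 and C4 and a methyl group on C1, plus the peracid. In the peracid, a ring carbon of the aromatic ring carries C6, with the cyano group para to it. C6 is double-bonded to O9 and single-bonded to O7, and the chain continues through O8 to H8.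

Right-hand side: an epoxide, whose three-membered ring is made of C1, C4 and O8, plus a carboxylic acid on the same cyano-bearing aromatic ring, with the former H8 now on O9.

New on the right: C1-O8, C4-O8 and H8-O9. Gone from the left: O8-H8 and O8-O7. C1-C4 drops to a single bond. O7-C6 rises to a double bond, and C6-O9 drops to a single bond.

The changed group sits directly on C4, an atom whose bonds change. On the left, C4 is an alkene carbon; on the right, C4 is a ring carbon bonded to O8. In the hydroxymethyl member, the oxygen of the group stands two bonds from C4 on each side.

Both reaction energies are defined alike: the difference between the separate, relaxed molecules of the two sides, with the left-hand side subtracted; the reaction energies compared are electronic ones, for the gas phase; the four numbers rest on the structures optimised at B3LYP-D3(BJ)/def2-SVP; reaction energies are ranked with their signs, the more negative being the lower, and not ranked at 1.0 kcal/mol or less apart.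

The hydroxymethyl member's reaction energy at B3LYP-D3(BJ)/def2-SVP amounts to -54.1 kcal/mol, the methyl member's to -51.7 kcal/mol: a difference of 2.4 kcal/mol, and the hydroxymethyl member lies lower.

Taken at B3LYP-D3(BJ)/def2-TZVP, the reaction energy is -50.6 kcal/mol in the hydroxymethyl member's case and -49.1 kcal/mol in the methyl member's, so that the hydroxymethyl member lies 1.5 kcal/mol lower.

On paper, the methyl member's reaction forwards and the hydroxymethyl member's backwards add up to an exchange, whose energy is the methyl member's reaction energy less the hydroxymethyl member's.

The hydroxymethyl member's reaction energy shifts by +3.5 kcal/mol between B3LYP-D3(BJ)/def2-SVP and B3LYP-D3(BJ)/def2-TZVP; the methyl member's shifts by +2.6 kcal/mol; the difference was +2.4 kcal/mol and becomes +1.5 kcal/mol: a change of 0.9 kcal/mol.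

The count for this class covers 756 pairs built from 492 reactions: one reaction energy shifts by 2.8 kcal/mol and a pair's difference by 0.2 kcal/mol (median sizes); in eight pairs out of ten the difference changes by 0.5 kcal/mol at most; of 418 pairs with a lower member at B3LYP-D3(BJ)/def2-SVP, that member is still the lower at B3LYP-D3(BJ)/def2-TZVP in 401, the other one in none, and the call is too close in 17; this pair was itself counted for the class.

Looking ahead to the next pair of this class, estimate the difference at B3LYP-D3(BJ)/def2-TZVP by the one at B3LYP-D3(BJ)/def2-SVP; eight times out of ten the two lie within 0.5 kcal/mol; the ranking is kept in 401 of 418 ranked pairs; one reaction energy alone shifts by 2.8 kcal/mol in the median, at least double the 0.2 kcal/mol of a difference; the accuracy of either level is not what these counts test.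

In this pair the difference changes by 0.9 kcal/mol, outside the rule's 0.5 kcal/mol; at B3LYP-D3(BJ)/def2-SVP as at B3LYP-D3(BJ)/def2-TZVP, the lower reaction energy belongs to the hydroxymethyl member.

How often such an estimate holds was counted on some computed cases of the class; for further cases it may hold less often.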